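The question is which bonds change in the step `C[C:10]([N+](=O)[O-])=[CH2:3].C[C:5](=[O:1])[O:9][OH:7]>>C[C@:10]1([N+](=O)[O-])[CH2:3][O:7]1.C[C:5]([OH:1])=[O:9]`, and how high its barrier is. Three bonds have to be made, C3-O7, C10-O7 and H7-O1, and two have to be broken, O7-H7 and O7-O9. Three further bonds keep their two atoms and change order. O9-C5 rises to a double bond. C3-C10 drops to a single bond. C5-O1 drops to a single bond.

Now the two partners as drawn. The alkene `[CH2:3]=[C:10](C)[N+](=O)[O-]` has a methylene end, C3, and a substituted end, C10, which carries a methyl group and a nitro group. The peroxy acid `C[C:5](=[O:1])[O:9][OH:7]` is an open chain: the carbonyl carbon C5 bears a methyl group, the double-bonded O1 and the single-bonded O9, and O9 is joined to O7, which carries H7.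

In the reactant O7 has two bonds, to O9 and to H7; in the product it has two bonds, to C3 and to C10. So this oxygen atom is handed across to the alkene and bridges both of its carbons. H7 passes to O1, so the former carbonyl oxygen becomes the hydroxyl oxygen of `C[C:5](=[O:9])[OH:1]`. The carbon C5 has one double bond in both drawings, to O1 in the reactant and to O9 in the product. The other product, `C[C@:10]1([N+](=O)[O-])[CH2:3][O:7]1`, is an epoxide, a three-membered ring of two carbons and one oxygen. Its methyl and nitro groups both stand on C10, and C3 is a ring methylene.

All these changes belong to one step, with one transition state between the complex of the two partners and the products. The question left is how high that transition state stands.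

Energies are electronic, at B3LYP-D3(BJ)/def2-SVP; the barrier is counted from the complex of the two partners; each number in a solvent rests on single points at the gas-phase geometries and is set against the gas phase; 0.5 kcal/mol or less counts as about the same. The calculation gives a barrier of 26.6 kcal/mol in the gas phase. In acetonitrile the conductor-like model lowers the barrier by 3.2 kcal/mol and SMD lowers it by 2.8 kcal/mol. In toluene the conductor-like model lowers the barrier by 1.8 kcal/mol and SMD lowers it by 1.5 kcal/mol. In the conductor-like model the barrier comes out 1.4 kcal/mol lower in acetonitrile than in toluene. Charges are IAO charges. The named atoms are C3 and C10 of the alkene and C5, O1, O9, O7 and H7 of the peroxy acid, and at them C3-O7, C10-O7 and H7-O1 form, O7-H7 and O7-O9 break, O9-C5 rises to a double bond, C3-C10 drops to a single bond and C5-O1 drops to a single bond. The named atoms bear about as much charge, whatever its sign, at the transition state as at the reactant end of the path. Take 100 steps computed alike whose named atoms bear about as much charge, signs aside, at the transition state: acetonitrile in the conductor-like model lowers the barrier in 51 of them, leaves it about the same in 33 and raises it in 16; this step is among the 51 with the lower barrier; in SMD acetonitrile lowers this step's barrier.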